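Student: Which bonds change when `[H]/N=C/NC=O` splits into `C=N` and `N=C=O`, and how high is the climb?

Let us read the drawing, `[H]/N=[CH:2]/[NH:5][CH:4]=O>>N=[CH2:2].O=[C:4]=[NH:5]`. N5 sits in the middle of the chain. On one side it is bonded to C2, which carries a hydrogen and a double bond to the outer imine nitrogen. On the other side it is bonded to C4, the formyl carbon, which carries a double bond to oxygen and the hydrogen H4. In the products the former H4 is found on C2, so C2-H4 forms and C4-H4 breaks. The link C2-N5 breaks as well, and N5 stays with C4. The reacting atoms C2, N5, C4 and H4 close a ring of four atoms at the transition state.

What would one expect from the structures alone? The forecaster reasoned that a hydrogen shift within so small a ring has poor orbital overlap, so that the barrier should be high. It thought that two things could help: H4 might leave with hydride character, pushed by the lone pair on N5, and C2 should be an electrophilic carbon able to receive it. Against this, the forecaster argued that releasing N5 would cost the conjugation of the chain. It also assumed that a pure functional with a small basis would bring the barrier down a little. For the geometry, the forecaster pictured the heavy-atom bond as strongly stretched while H4 would remain fairly close to C4. It inferred that such a stretch should mean the greater loss of bond order, so C2-N5 was expected to be further along than C4-H4.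

The data set of Grambow, Pattanaik and Green gives the saddle point and the energies at B97-D3/def2-mSVP: enthalpies in the gas phase, each side as the set optimised it, the molecules of a side together as one complex. Ours, at B3LYP-D3(BJ)/def2-SVP on the set's geometries, are the bond orders (Wiberg, IAO basis), the IAO charges and any energy named at that level. The set checked that the motion of the imaginary mode fits the bonds that change, and it reports no path followed down from the saddle point.

The optimised saddle point shows lengths of 1.43 Å for C2-H4 and 1.33 Å for C4-H4 and 1.97 Å for C2-N5 at the transition state. For the breaking bond to hydrogen, the forecast of 1.35 Å for C4-H4 was 0.02 Å too long, which counts as a hit. The forecast of 1.95 Å for C2-N5 was 0.02 Å too short, which counts as a hit. For reference, the same two bonds show a C4-H4 distance of 1.11 Å in the reactant and a C2-N5 distance of 1.39 Å.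

How far has each bond come? In shares of bond order, C2-N5 has made 65% of its change in bond order at the transition state, and C4-H4 has made 49% of its change in bond order. The new bond to hydrogen has its own share: C2-H4 has made 41% of its change in bond order. Comparing the two breaking bonds: the blind forecast that C2-N5 would be further along than C4-H4 at the transition state holds: at the transition state, C2-N5 is further along than C4-H4. The bond that stays between N5 and C4 shows a bond order of 1.53 for N5-C4 at the transition state. As to where the transition state lies between the two sides, the saddle point is central.

Now the energies. The calculation finds a 75.0 kcal/mol barrier above the reactant. On that height, the blind forecast of 72.0 kcal/mol for the barrier was 3.0 kcal/mol too low. Between the two sides there is a 7.9 kcal/mol reaction energy. The way back has a reverse barrier of 67.0 kcal/mol above the products' complex.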